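What can be read off the drawing alone? The reactant `C/[CH:7]=[CH:3]/[CH2:6][CH2:5]/[CH:8]=[CH:2]/OC(F)(F)F` is an open chain with two double bonds. C7 bears a methyl group. C2 bears a trifluoromethoxy group, bound through its oxygen. The methylene carbons C6 and C5 sit in the middle of the chain and carry nothing but hydrogen. On the way to `C[C@@H:7]([CH:3]=[CH2:6])[C@@H:2](OC(F)(F)F)[CH:8]=[CH2:5]`, C7-C2 forms and C6-C5 breaks. C3-C6 rises to a double bond, and so does C5-C8. C7-C3 drops to a single bond, and so does C8-C2. At the transition state the reacting atoms form a ring of six atoms, of chair shape.

What would somebody say who had only these structures? The forecaster reasoned that both substituents sit on the ends that join and should take something off the barrier. It thought that the trifluoromethyl group would weaken the donation from the oxygen, so that the effect should stay small. The forecaster judged that the middle bond has no help from any group. The forecaster pictured a coupled making and breaking through a single transition state, so it expected the two bonds to change together and the path to run in one stage. The forecaster argued that one diene becomes another with like bonding, so that the transition state should be central.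

Two conventions have to be known ahead of any number. For the heights, energies are given in electronic energy at B3LYP-D3(BJ)/def2-SVP in the gas phase, unless something else is named, and a barrier is counted from the minimum at the reactant end of the path. For the bonds, the bond orders are of Wiberg's kind, in the IAO basis.

Now along the path from the reactant end. What is there to look at partway up the climb? The distance between the two ends C7 and C2, and the state of the middle bond: 25% into the stretch of the path in which the bonds change, the electronic energy at B3LYP-D3(BJ)/def2-SVP in the gas phase stands at 24.3 kcal/mol above the minimum at the reactant end of the path; C7-C2 is 2.34 Å long (bond order 0.16), C6-C5 is 1.88 Å long (0.77).

How high is the top? The saddle point stands for a barrier of 34.1 kcal/mol in electronic energy above the minimum at the reactant end of the path at B3LYP-D3(BJ)/def2-SVP in the gas phase. A second level on the same geometry yields a barrier of 39.9 kcal/mol in electronic energy above the minimum at the reactant end of the path at ωB97M-V/def2-TZVP//B3LYP-D3(BJ)/def2-SVP in the gas phase. On the height, the blind forecast of 31.0 kcal/mol for the barrier in electronic energy above the minimum at the reactant end of the path at B3LYP-D3(BJ)/def2-SVP in the gas phase came out 3.1 kcal/mol too low.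

Where along the stretch does that top lie? The transition state lies at 51% of the stretch of the path in which the bonds change. As to the position, the blind forecast that the transition state would be central holds: judged by how far the bond changes have come, the transition state is central.

What has to be known about the sequence is where each of the two bonds reaches its midpoint. C7-C2 is half changed at 52% of the stretch of the path in which the bonds change. C6-C5 is half changed at 45% of that stretch. The blind forecast that the two bonds would change together along the path has the numbers leaning against it: they put C6-C5 ahead, though not by enough on every measure for a firm call.

Beyond the top, the same two distances are worth a look on the product side: 77% into the stretch of the path in which the bonds change, the electronic energy at B3LYP-D3(BJ)/def2-SVP in the gas phase stands at 25.0 kcal/mol above the minimum at the reactant end of the path; C7-C2 is 1.81 Å long (bond order 0.78), C6-C5 is 2.41 Å long (0.13).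

Is there any pause between the ends? Regarding the form of the profile, the blind forecast that the path would run in one stage holds: the path runs in one stage.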